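In the reaction `O=c1o[cH:1][cH:9][cH:4][cH:5]1.COC(=O)O[CH:2]=[CH2:8]>>COC(=O)O[C@H:2]1[C@@H:5]2C(=O)O[C@@H:1]([CH:9]=[CH:4]2)[CH2:8]1`, the ring of the pyrone has six members: the carbons C1, C9, C4 and C5, the ring oxygen and the lactone carbonyl carbon. C1 is bonded directly to the ring oxygen, whereas C5 is bonded to the carbonyl carbon, and the two ends of this four-carbon chain therefore carry different neighbours. In the alkene, C2 carries the oxygen of the methyl carbonate group and C8 is a methylene end. The step drawn here, read from left to right, is a Diels-Alder reaction of a 2-pyrone with an alkene. As drawn, two bonds form: C5-C2 and C1-C8. The carbon with the carbonate group thus becomes bonded to the carbon beside the carbonyl group, and the methylene end to the carbon beside the ring oxygen. In the product, C4-C9 rises to a double bond, while C5-C4, C9-C1 and C2-C8 each drop to a single bond. How high is the barrier to these changes, what is the reaction energy, and how far do these numbers differ from level to level?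

The saddle point and the minima on both sides were optimised at B3LYP-D3(BJ)/def2-SVP in gas phase, and every other level in this paragraph is a single point on those geometries. Unless something else is named, barriers are counted from the separated molecules and given in electronic energy, in the gas phase, at B3LYP-D3(BJ)/def2-SVP. On the optimised structures, the calculation gives a barrier that comes to 15.8 kcal/mol in electronic energy above the separated molecules at B3LYP-D3(BJ)/def2-SVP in the gas phase. The step comes out with a reaction energy of -26.5 kcal/mol in electronic energy between the separate, relaxed molecules of the two sides at B3LYP-D3(BJ)/def2-SVP in the gas phase. These two numbers are the reference for each shift in the lines that come next.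

What does a change of basis set alone do? The first single point yields a barrier that comes to 15.6 kcal/mol in electronic energy above the separated molecules at B3LYP-D3(BJ)/6-31G(d)//B3LYP-D3(BJ)/def2-SVP in the gas phase. For the two sides it returns a reaction energy of -27.2 kcal/mol in electronic energy between the separate, relaxed molecules of the two sides at B3LYP-D3(BJ)/6-31G(d)//B3LYP-D3(BJ)/def2-SVP in the gas phase. In electronic energy in the gas phase, the change from B3LYP-D3(BJ)/def2-SVP to B3LYP-D3(BJ)/6-31G(d)//B3LYP-D3(BJ)/def2-SVP moves the barrier, counted from the separated molecules, by 0.2 kcal/mol: the two values count as about the same. The same basis set serves the next single point, which has a barrier that comes to 25.3 kcal/mol in electronic energy above the separated molecules at B3LYP/6-31G(d)//B3LYP-D3(BJ)/def2-SVP in the gas phase. Across the two sides it has a reaction energy of -18.8 kcal/mol in electronic energy between the separate, relaxed molecules of the two sides at B3LYP/6-31G(d)//B3LYP-D3(BJ)/def2-SVP in the gas phase. In electronic energy in the gas phase, the change from B3LYP-D3(BJ)/def2-SVP to B3LYP/6-31G(d)//B3LYP-D3(BJ)/def2-SVP raises the barrier, counted from the separated molecules, by 9.5 kcal/mol.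

Three further levels remain, and each brings a functional and a basis set that differ from those of the geometry. The first of them assigns the step a barrier that comes to 20.1 kcal/mol in electronic energy above the separated molecules at M06-2X/def2-TZVP//B3LYP-D3(BJ)/def2-SVP in the gas phase. With it the two sides show a reaction energy of -27.5 kcal/mol in electronic energy between the separate, relaxed molecules of the two sides at M06-2X/def2-TZVP//B3LYP-D3(BJ)/def2-SVP in the gas phase. In electronic energy in the gas phase, the change from B3LYP-D3(BJ)/def2-SVP to M06-2X/def2-TZVP//B3LYP-D3(BJ)/def2-SVP raises the barrier, counted from the separated molecules, by 4.3 kcal/mol. The second assigns the step a barrier that comes to 16.1 kcal/mol in electronic energy above the separated molecules at PBE0-D3(BJ)/def2-TZVP//B3LYP-D3(BJ)/def2-SVP in the gas phase. Its value for the two sides is a reaction energy of -31.3 kcal/mol in electronic energy between the separate, relaxed molecules of the two sides at PBE0-D3(BJ)/def2-TZVP//B3LYP-D3(BJ)/def2-SVP in the gas phase. In electronic energy in the gas phase, the change from B3LYP-D3(BJ)/def2-SVP to PBE0-D3(BJ)/def2-TZVP//B3LYP-D3(BJ)/def2-SVP moves the barrier, counted from the separated molecules, by 0.3 kcal/mol: the two values count as about the same. The third assigns the step a barrier that comes to 20.8 kcal/mol in electronic energy above the separated molecules at ωB97X-D/6-311+G(d,p)//B3LYP-D3(BJ)/def2-SVP in the gas phase. Its value for the two sides is a reaction energy of -30.6 kcal/mol in electronic energy between the separate, relaxed molecules of the two sides at ωB97X-D/6-311+G(d,p)//B3LYP-D3(BJ)/def2-SVP in the gas phase. In electronic energy in the gas phase, the change from B3LYP-D3(BJ)/def2-SVP to ωB97X-D/6-311+G(d,p)//B3LYP-D3(BJ)/def2-SVP raises the barrier, counted from the separated molecules, by 5.0 kcal/mol.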